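On the left of `[H]/N=[C:7](/N)[O:8]/[C:6](=N\[H])[NH2:4]>>N=[C:6]=[O:8].N=[C:7](N)[NH2:4]`, two carbons, C6 and C7, share the oxygen O8. Each of these carbons carries one nitrogen joined by a double bond and one amino group, and the amino nitrogen on C6 is N4. On the right stand two molecules: one holds C6 between its nitrogen and O8, and the other holds C7 with three nitrogens around it.

What has to change? C7-N4 forms, C7-O8 breaks and C6-N4 breaks, while C6-O8 rises to a double bond. The amino group N4 therefore passes from C6 to C7. At the saddle point the reacting atoms form a ring of four atoms.

The drawing gives atoms and bonds, and it gives no energy. What must be known before an energy means anything? To begin with, the structures it belongs to. The saddle point and the minima on both sides were optimised at B3LYP-D3(BJ)/def2-SVP in gas phase, and every other level here is a single point on those geometries. That leaves open questions. How high is the barrier? What does each of the other levels give for it? What does each give for the two ends of the path? And how large is each shift?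

Any energy needs its terms, and here barriers are counted from the minimum at the reactant end of the path; unless something else is named they are given in electronic energy, in the gas phase, at B3LYP-D3(BJ)/def2-SVP. For this saddle point the calculation finds a 44.8 kcal/mol barrier in electronic energy above the minimum at the reactant end of the path at B3LYP-D3(BJ)/def2-SVP in the gas phase. A sceptic asks at once what the other levels give. The nearest in name brings a 45.4 kcal/mol barrier in electronic energy above the minimum at the reactant end of the path at B3LYP/def2-SVP//B3LYP-D3(BJ)/def2-SVP in the gas phase. What do the remaining two give? One comes to a 48.4 kcal/mol barrier in electronic energy above the minimum at the reactant end of the path at M06-2X/def2-TZVP//B3LYP-D3(BJ)/def2-SVP in the gas phase. The other stands at a 45.9 kcal/mol barrier in electronic energy above the minimum at the reactant end of the path at ωB97M-V/def2-TZVP//B3LYP-D3(BJ)/def2-SVP in the gas phase.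

Now the two ends of the path, taken in the same sequence. Where does the product minimum lie against the reactant minimum? The optimisation itself yields a reaction energy in electronic energy between the minima at the two ends of the path at B3LYP-D3(BJ)/def2-SVP in the gas phase that comes to -6.1 kcal/mol. The next entry is a reaction energy in electronic energy between the minima at the two ends of the path at B3LYP/def2-SVP//B3LYP-D3(BJ)/def2-SVP in the gas phase that comes to -7.0 kcal/mol. After that stands a reaction energy in electronic energy between the minima at the two ends of the path at M06-2X/def2-TZVP//B3LYP-D3(BJ)/def2-SVP in the gas phase that comes to -5.9 kcal/mol. The remaining entry brings a reaction energy in electronic energy between the minima at the two ends of the path at ωB97M-V/def2-TZVP//B3LYP-D3(BJ)/def2-SVP in the gas phase that comes to -6.8 kcal/mol.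

One question is left, and it concerns the barrier again: how large is the shift from the level of the geometry? Set against B3LYP-D3(BJ)/def2-SVP, B3LYP/def2-SVP//B3LYP-D3(BJ)/def2-SVP moves the barrier, counted from the minimum at the reactant end of the path, by 0.6 kcal/mol, which counts as about the same, both in electronic energy in the gas phase. And the next one? Set against B3LYP-D3(BJ)/def2-SVP, M06-2X/def2-TZVP//B3LYP-D3(BJ)/def2-SVP raises the barrier, counted from the minimum at the reactant end of the path, by 3.6 kcal/mol, both in electronic energy in the gas phase.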